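Which bonds have to be made and broken in `C/[CH:9]=[CH:8]/[N-:4][N+:6]#[C:3]c1ccccc1Cl>>C[C@H:9]1[CH:8]=[N:4][N:6]=[C:3]1c1ccccc1Cl`? C3-C9 forms, and that new bond closes the ring. C8-C9 drops to a single bond. N4-C8 rises to a double bond. C3-N6 is drawn triple on the left and double on the right. No bond is drawn as breaking outright. The negative charge on N4 and the positive charge on N6 of the open chain have no counterpart in the product. That product holds a five-membered ring with two adjacent nitrogens in it. As drawn, from left to right, this step is a 1,5-electrocyclisation of an N-vinyl nitrile imine.

What has to be known before a barrier can be quoted at all? Which kind of energy is meant, from which point is it counted, and with which method? What follows is electronic energy at ωB97M-V/def2-TZVP on geometries from B3LYP-D3(BJ)/def2-SVP in the gas phase, with each barrier counted from the reactant at its lowest located minimum, wherever nothing else is named. How high, then, is the saddle point between these two structures? The calculation finds a barrier that comes to 13.8 kcal/mol in electronic energy above the reactant at its lowest located minimum at ωB97M-V/def2-TZVP//B3LYP-D3(BJ)/def2-SVP in the gas phase.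

A sceptic asks next which minimum that count leaves from. The left side is one molecule, with no partners to separate. The path, though, begins at a minimum of its own at the reactant end. Taken from there, the climb comes out as a barrier that comes to 13.8 kcal/mol in electronic energy above the minimum at the reactant end of the path at ωB97M-V/def2-TZVP//B3LYP-D3(BJ)/def2-SVP in the gas phase.

What happens to the number when the structures stay put and only the method of the energy changes? On the geometries optimised at B3LYP-D3(BJ)/def2-SVP, the saddle point's and those of the minima on both sides, the barrier in electronic energy above the reactant at its lowest located minimum in the gas phase comes to 18.2 kcal/mol at B3LYP-D3(BJ)/def2-SVP, 17.0 kcal/mol at B3LYP-D3(BJ)/def2-TZVP, 19.4 kcal/mol at M06-2X/def2-TZVP, 15.4 kcal/mol at ωB97X-D/6-311+G(d,p) and 13.8 kcal/mol at ωB97M-V/def2-TZVP. How far does each of the others move from the level of the geometry itself? One comparison stays within the same functional: in electronic energy in the gas phase, the change from B3LYP-D3(BJ)/def2-SVP to B3LYP-D3(BJ)/def2-TZVP//B3LYP-D3(BJ)/def2-SVP lowers the barrier, counted from the reactant at its lowest located minimum, by 1.2 kcal/mol. Next, in electronic energy in the gas phase, the change from B3LYP-D3(BJ)/def2-SVP to M06-2X/def2-TZVP//B3LYP-D3(BJ)/def2-SVP raises the barrier, counted from the reactant at its lowest located minimum, by 1.2 kcal/mol. The remaining comparison is this one: in electronic energy in the gas phase, the change from B3LYP-D3(BJ)/def2-SVP to ωB97X-D/6-311+G(d,p)//B3LYP-D3(BJ)/def2-SVP lowers the barrier, counted from the reactant at its lowest located minimum, by 2.8 kcal/mol.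

Where does the step lead once the ring is closed? The step has a -30.1 kcal/mol reaction energy in electronic energy between the minima at the two ends of the path at B3LYP-D3(BJ)/def2-SVP in the gas phase. The path ends with a -45.2 kcal/mol reaction energy in electronic energy between the minima at the two ends of the path at ωB97M-V/def2-TZVP//B3LYP-D3(BJ)/def2-SVP in the gas phase.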